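`Cc1ccc([C@@H:8]2[CH2:1][C:9](=O)[CH2:6]2)cc1`

Reading the drawing: the para-tolyl group sits on C8, the carbonyl oxygen sits on C9, and C1 and C6 are the methylene carbons between them: `Cc1ccc([C@@H:8]2[CH2:1][C:9](=O)[CH2:6]2)cc1>>Cc1ccc([CH:8]=[CH2:6])cc1.O=[C:9]=[CH2:1]`. The step drawn here, read from left to right, is a [2+2] cycloreversion of a cyclobutanone to a ketene and an alkene.

Start with the reactant, `Cc1ccc([CH:8]2[CH2:1][C:9](=O)[CH2:6]2)cc1`. It has a four-membered ring of carbons, with a ketone carbonyl at one corner and the aryl group at the opposite corner. Walking round the ring by labels: C8 to C1, C1 to C9, C9 to C6, C6 back to C8. So C8 and C9 sit across from each other and share no bond. C8 carries one hydrogen and the aryl ring, whose methyl group stands para to the ring carbon attached to C8. C9 carries the oxygen through a double bond and has no hydrogen. C1 and C6 each carry two hydrogens beside their two ring neighbours.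

Two bonds break, and they are opposite sides of the ring: C1-C8 breaks and C6-C9 breaks. These two cuts split the ring into two pairs of carbons, C1 with C9 and C6 with C8. C1-C9 rises to a double bond, giving the ketene `[CH2:1]=[C:9]=O`, with C9 bearing its oxygen and C1 its two hydrogens. C8-C6 rises to a double bond, giving the alkene `[CH2:6]=[CH:8]c1ccc(C)cc1`, with C8 bearing the para-tolyl group and one hydrogen, and C6 a methylene end.

Counted from the reactant at its lowest located minimum: electronic energies, gas phase, geometries from B3LYP-D3(BJ)/def2-SVP throughout. The barrier of this step: 38.8 kcal/mol at B3LYP-D3(BJ)/def2-SVP; 35.3 kcal/mol at B3LYP-D3(BJ)/def2-TZVP; the move, -3.5 kcal/mol. Over 41 steps of the class, computed alike, that change has a median of -3.5 kcal/mol; its middle eight tenths run from -4.3 kcal/mol to -2.9 kcal/mol: this step lies inside that span. A next step of this class computed alike: its barrier at B3LYP-D3(BJ)/def2-SVP plus the class's median, give or take 0.8 kcal/mol, is what to expect at B3LYP-D3(BJ)/def2-TZVP: it held in eight of ten or more of these steps. On this step itself 38.8 kcal/mol with the median added gives 35.3 kcal/mol, 0.0 kcal/mol from the 35.3 kcal/mol at B3LYP-D3(BJ)/def2-TZVP: within that allowance. With the geometries unchanged, a better level, ωB97M-V/def2-TZVP, gives this step a barrier of 47.7 kcal/mol.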